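Which bonds have to be made and broken in `COC(=O)[C:8]#[N+:6][N-:1]C.c1coc(C[C:4]#[CH:2])n1>>COC(=O)[c:8]1[n:6][n:1](C)[c:4](Cc2ncco2)[cH:2]1`?

As drawn, from left to right, this step is a 1,3-dipolar cycloaddition of a nitrile imine to an alkyne.

Two bonds are new on the product side: C8-C2 and N1-C4. What is gone? No pair of bonded atoms comes apart in the drawing. Each of the two triple bonds of the reactants stands in the product as a ring bond between the same two atoms.

What is the left-hand molecule? It is the nitrile imine, an open chain. C8 is joined by a triple bond to N6, which bears a formal positive charge. N6 is singly bonded to N1, which bears a formal negative charge.

What is its partner? It is a terminal alkyne, with C2 as the end carbon and C4 as the inner one.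

What sits at the reacting atoms? C8 carries a methyl ester group, and N1 carries a methyl group. C2 carries a hydrogen. C4 carries a methylene group, and this links it to an oxazole ring at the carbon between the ring oxygen and the ring nitrogen.

What is the right-hand molecule? It is a pyrazole with no formal charges. Its ring has five atoms: N1, N6, C8, C2 and C4. Three of them come from the nitrile imine and two from the alkyne.

Electronic energies in the gas phase are used throughout; reaction energies are differences between the separate, relaxed molecules of the two sides; both levels are run on one set of geometries, from B3LYP-D3(BJ)/def2-SVP.

This step's reaction energy is -114.3 kcal/mol at M06-2X/def2-TZVP and -118.2 kcal/mol at ωB97M-V/def2-TZVP; the shift is -3.9 kcal/mol.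

Within the class, over 384 counted steps, the shift has its median at -4.0 kcal/mol; -5.1 kcal/mol to -3.1 kcal/mol holds eight of ten; among those counted, this step lies inside that span.

With a further step of this class in hand, the reaction energy at ωB97M-V/def2-TZVP is estimated as the one at M06-2X/def2-TZVP less 4.0 kcal/mol, with a margin of 1.1 kcal/mol, as far as that span reaches from the median; it is the shift's spread that the margin measures: how near either level comes to the true value is another matter.

Applied to this step, the rule turns -114.3 kcal/mol into -118.3 kcal/mol (less 4.0 kcal/mol); the calculation at ωB97M-V/def2-TZVP has -118.2 kcal/mol, a gap of 0.1 kcal/mol, inside the margin.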